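The forecaster had the drawn structures, the list of bonds that change, and nothing else: no geometry and no energy. The reaction is `C=C(C)/[C:4](=[N:9]/[H])[O:5]C.C[C:8]#[CH:3]>>C=C(C)[C:4]#[N:9].C[C:8](=[CH2:3])[O:5]C`. One reactant, `[H]/[N:9]=[C:4](\[O:5]C)C(=C)C`, carries an imino hydrogen H9 on N9 and a methoxy oxygen O5 on C4. The other, `[CH:3]#[C:8]C`, is an alkyne whose unsubstituted carbon is C3 and whose methyl-bearing carbon is C8. In the products, `C=C(C)[C:4]#[N:9]` and `[CH2:3]=[C:8](C)[O:5]C`, the hydrogen sits on C3 and the methoxy oxygen on C8. Two bonds form, C3-H9 and C8-O5. Two bonds break, H9-N9 and O5-C4. The reacting atoms H9, N9, C4, O5, C8 and C3 make up a ring of six atoms at the transition state.

From these drawings the forecaster reasoned toward a barrier. It reasoned that giving up a carbon-oxygen bond and a bond from nitrogen to hydrogen would be costly, and that the alkyne would have to bend and polarise to take up both groups. The forecaster argued that the cyclic arrangement would let bond making pay for bond breaking. It thought the methyl group on C8 should steady positive character at that carbon as the oxygen approaches, and that the methylvinyl group should conjugate with the emerging cyano group. The strength of that cyano group was expected to supply the main driving force.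

On the hydrogen, the forecaster pictured H9 lying roughly between its two partners. The bond to nitrogen was expected to be stretched. The new bond to carbon was expected to be still long, since the forecaster judged the alkyne carbon a poor acceptor of hydrogen until the oxygen had begun to bond to C8. The forecaster concluded that the transition state would lie between the two sides, close to neither.

The energies are electronic energies at B3LYP-D3/TZVP in the gas phase, each side as the set optimised it, each molecule on its own: the energies and the saddle point come from the RGD1 data set, which assigned the saddle point to this reaction with a trained classifier and reports no path followed from it at a DFT level. Ours are the bond orders (Wiberg, IAO basis) and the IAO charges, at B3LYP-D3(BJ)/def2-SVP on the set's geometries.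

The hydrogen is the place to look at the geometry. On the carbon side, the optimised saddle point has C3-H9 at 1.60 Å at the transition state. Regarding that distance, the forecast of 1.45 Å for C3-H9 is 0.15 Å shorter than the calculated value and counts as a hit. On the nitrogen side the same structure shows H9-N9 at 1.16 Å. The forecast of 1.30 Å for H9-N9 is 0.14 Å longer than the calculated value and counts as a hit.

The methoxy oxygen sits between its two carbons with C8-O5 at 1.67 Å and O5-C4 at 1.65 Å. The bond orders put a second scale on the same four contacts: the bond order of C8-O5 at the transition state, 0.60, is larger than that of C3-H9, 0.30, and the bond order of H9-N9 at the transition state, 0.59, and that of O5-C4, 0.61, are about the same. Of the two bonds that only change their order, the saddle point carries a bond order of 2.17 for C4-N9 at the transition state and a bond order of 2.11 for C8-C3.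

How far has each contact come between the reactant picture and the product picture? For the hydrogen, H9-N9 has made 36% of its change in bond order at the transition state, and C3-H9 has made 32% of its change in bond order. For the oxygen, C8-O5 has made 58% of its change in bond order, and O5-C4 has made 41% of its change in bond order. On average the four forming and breaking bonds stand at 42% of their change in bond order. As to where that places the saddle point, the blind forecast that the transition state would be central holds: this is a central transition state.

That leaves the energies. Between the two sides the calculation finds a reaction energy that comes to -19.8 kcal/mol. The way back carries a reverse barrier of 77.6 kcal/mol above the separate products. In the forward direction the computed result is a 57.8 kcal/mol barrier above the separate reactants. For this climb, the blind forecast of 36.0 kcal/mol for the barrier lies 21.8 kcal/mol under the calculated value.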